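Note to self, start from the drawing: `CC(C)/[CH:9]=[S+:6]/[O-:1].FC(F)(F)OC[C:3]#[CH:5]>>CC(C)[C@H:9]1[S:6][O:1][C:3](COC(F)(F)F)=[CH:5]1`. C9 carries one hydrogen and an isopropyl group, and it is double-bonded to S6, which also holds O1. S6 has the formal plus charge and O1 the formal minus. In the alkyne, C5 is the terminal carbon with its hydrogen, and C3 carries a methylene group that leads through an oxygen to the trifluoromethyl group.

The step drawn here, read from left to right, is a 1,3-dipolar cycloaddition of a sulfine (a thiocarbonyl oxide) to an alkyne. This sulfine has two forms, and this step starts from the one with the larger group on carbon across from the oxygen; its barrier and reaction energy count from that form alone.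

Two bonds form: C9-C5 and O1-C3. S6 stands between C9 and O1, so C9 and O1 are the two ends of a three-atom unit that adds across C5 and C3. The product ring holds five atoms: C9, S6, O1, C3 and C5. The isopropyl group stays outside the ring on C9, now flanked by S6 and C5, and the side chain with the trifluoromethyl group stays outside the ring on C3, now flanked by O1 and C5. In the product C9 carries four different groups: its hydrogen, the isopropyl group, S6 and C5. C9-S6 drops to a single bond. C5-C3 is drawn triple in the alkyne and double in the ring. S6 and O1 carry no formal charge in the product.

What follows is electronic energy at B3LYP-D3(BJ)/def2-SVP in the gas phase, with each barrier counted from the complex of the two partners, wherever nothing else is named. The bond orders are of Wiberg's kind, in the IAO basis.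

The atoms to watch along the path are C9 and C5 on one side, O1 and C3 on the other. 1% of the way along the stretch of the path in which the bonds change, the electronic energy at B3LYP-D3(BJ)/def2-SVP in the gas phase lies 7.6 kcal/mol above the complex of the two partners; C9-C5 measures 2.59 Å (bond order 0.07), O1-C3 measures 2.61 Å (0.05).

Where does the transition state lie? The transition state is reached at 36% of the stretch of the path in which the bonds change.

How high does it stand? The calculation finds a barrier of 14.7 kcal/mol at B3LYP-D3(BJ)/def2-SVP in the gas phase, in electronic energy, above the complex of the two partners. Beside it stands a barrier of 22.6 kcal/mol at ωB97M-V/def2-TZVP//B3LYP-D3(BJ)/def2-SVP in the gas phase, in electronic energy, above the complex of the two partners.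

How far have the bond changes come at that saddle point? Judged by how far the bond changes have come at the transition state, 30% on average (under 40% early, over 60% late), the transition state is early; the per cent of the stretch says where it lies on the way, which is another measure.

Do C9-C5 and O1-C3 change together, or one after the other? Along the path O1-C3 lags behind C9-C5. For the two new bonds, C9-C5 reaches half of its change at 44% of the stretch of the path in which the bonds change, and O1-C3 reaches half of its change at 59% of that stretch. Along the path the bonds change in one stage.

Now C9-C5 and O1-C3 once more. 96% of the way along the stretch of the path in which the bonds change, the electronic energy at B3LYP-D3(BJ)/def2-SVP in the gas phase lies 36.9 kcal/mol below the complex of the two partners; C9-C5 measures 1.57 Å (bond order 0.98), O1-C3 measures 1.48 Å (0.95). The point at 96% of that stretch is not the path's end: its energy stands 24.5 kcal/mol above the minimum at the product end of the path. The calculation assigns the step a reaction energy of -61.4 kcal/mol at B3LYP-D3(BJ)/def2-SVP in the gas phase, in electronic energy, between the minima at the two ends of the path. A basis as small as def2-SVP describes oxidised sulfur poorly. This step's reaction energy is better taken from ωB97M-V/def2-TZVP, which on the same geometries gives -51.4 kcal/mol.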